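A: Two bonds have to break in `C[C@H]1[C@H]([N+](=O)[O-])[C@@H:1]2[CH:7]=[N:8][C@H:5]1[N:6]=[N:4]2>>C[C@H]1[C@H]([N+](=O)[O-])[CH:1]=[CH:7][N:8]=[CH:5]1.[N:4]#[N:6]`: C1-N4 and N6-C5. No new pair of atoms gets bonded. The rest is a change of bond order between atoms already joined.

B: Which atoms are those?

A: C1 and C5 are the bridgeheads, linked by three bridges of two atoms each: N4 and N6, C7 and N8, and two ring carbons, one with the nitro group and one with the methyl group. C1-C7 rises to a double bond, C5-N8 rises to a double bond, N8-C7 drops to a single bond, and N4-N6 rises to a triple bond. The six-membered ring of `C[C@@H]1C=NC=C[C@H]1[N+](=O)[O-]` stays behind, and `N#N` leaves.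

A: The step drawn here, read from left to right, is a retro-Diels-Alder loss of dinitrogen from the bridged adduct of an azine and an alkene or allene.

B: Where do the structures come from?

A: The saddle point and the minima on both sides were optimised at B3LYP-D3(BJ)/def2-SVP. Every other level here is a single point on those geometries.

B: What is open, then? How high is the barrier at each level, and how far does the number differ from one level to another?

A: What follows is electronic energy at B3LYP-D3(BJ)/def2-SVP in the gas phase, with each barrier counted from the reactant at its lowest located minimum, wherever nothing else is named.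

B: What about B3LYP-D3(BJ)/6-31G(d)?

A: Going from B3LYP-D3(BJ)/def2-SVP to B3LYP-D3(BJ)/6-31G(d)//B3LYP-D3(BJ)/def2-SVP, in electronic energy in the gas phase, moves the barrier, counted from the reactant at its lowest located minimum, by 0.0 kcal/mol: the two values count as about the same.

B: And M06-2X/def2-TZVP?

A: Going from B3LYP-D3(BJ)/def2-SVP to M06-2X/def2-TZVP//B3LYP-D3(BJ)/def2-SVP, in electronic energy in the gas phase, raises the barrier, counted from the reactant at its lowest located minimum, by 2.5 kcal/mol.

B: What about PBE0-D3(BJ)/def2-SVP, on the basis set of the geometry's own level?

A: Going from B3LYP-D3(BJ)/def2-SVP to PBE0-D3(BJ)/def2-SVP//B3LYP-D3(BJ)/def2-SVP, in electronic energy in the gas phase, raises the barrier, counted from the reactant at its lowest located minimum, by 3.5 kcal/mol.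

B: What are the barriers themselves, level by level?

A: Keeping the structures of the saddle point and of the minima on both sides as B3LYP-D3(BJ)/def2-SVP gave them, the barrier in electronic energy above the reactant at its lowest located minimum in the gas phase is 7.1 kcal/mol at B3LYP-D3(BJ)/def2-SVP, 7.1 kcal/mol at B3LYP-D3(BJ)/6-31G(d), 9.6 kcal/mol at M06-2X/def2-TZVP and 10.6 kcal/mol at PBE0-D3(BJ)/def2-SVP.

B: Now the two sides of the step, each molecule taken apart and relaxed. What separates the bicycle from the ring and dinitrogen?

A: For `C[C@@H]1[C@H]2N=C[C@H](N=N2)[C@H]1[N+](=O)[O-]` and its two products the calculation has a -31.2 kcal/mol reaction energy in electronic energy between the separate, relaxed molecules of the two sides at B3LYP-D3(BJ)/def2-SVP in the gas phase. The next entry for this step is a -29.2 kcal/mol reaction energy in electronic energy between the separate, relaxed molecules of the two sides at B3LYP-D3(BJ)/6-31G(d)//B3LYP-D3(BJ)/def2-SVP in the gas phase. Then comes a -36.2 kcal/mol reaction energy in electronic energy between the separate, relaxed molecules of the two sides at M06-2X/def2-TZVP//B3LYP-D3(BJ)/def2-SVP in the gas phase. The step closes the series with a -23.1 kcal/mol reaction energy in electronic energy between the separate, relaxed molecules of the two sides at PBE0-D3(BJ)/def2-SVP//B3LYP-D3(BJ)/def2-SVP in the gas phase.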